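`Cl/[CH:1]=[CH:2]/[CH:6]=[CH2:7].CC(=O)/[CH:9]=[CH:5]/Cl`

Which bonds have to be made and broken among C1, C2, C5, C6, C7 and C9 is read from the reaction as drawn: `Cl/[CH:1]=[CH:2]/[CH:6]=[CH2:7].CC(=O)/[CH:9]=[CH:5]/Cl>>CC(=O)[C@H:9]1[C@H:1](Cl)[CH:2]=[CH:6][CH2:7][C@@H:5]1Cl`. As drawn, from left to right, this step is a Diels-Alder reaction.

On the left stand two separate molecules. One is a chlorinated diene, a chain of the four carbons C1, C2, C6 and C7, with its double bonds between C1 and C2 and between C6 and C7; C7 is a methylene end, and C1 carries a chlorine atom. The other is the dienophile, a chlorinated enone whose carbon-carbon double bond joins C9 and C5; C9 carries the acetyl group and C5 a chlorine atom, the two drawn trans across that double bond. On the right stands one molecule, a cyclohexene with a ring of six carbons. C7-C5 forms, linking the methylene end of the diene to the chlorine-bearing carbon of the dienophile. C1-C9 is the other new bond, between the chlorine-bearing carbon of the diene and the acetyl-bearing carbon of the dienophile. C2-C1, C7-C6 and C5-C9 each drop to a single bond. C6-C2, single on the left, rises to a double bond, the one double bond of the ring. No pair of bonded atoms is parted entirely. On the right, C1, C5 and C9 are stereocentres, each drawn with a defined configuration.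

Both reaction energies are taken between the separate, relaxed molecules of the two sides, the reactant side's energy being taken off the product side's; the class is one in which two molecules become one; energies, geometries and harmonic frequencies alike come from B3LYP-D3(BJ)/def2-SVP, gas phase. For this step the calculation gives a reaction energy of -47.8 kcal/mol in electronic energy and of -42.5 kcal/mol with zero-point energy: its correction is +5.3 kcal/mol. Zero-point energy is what vibrations hold even at absolute zero; where two molecules join, part of their translation and rotation turns into new vibrations, which add to the product side's zero-point energy. Over 22,029 computed steps of every class in which two molecules become one (up to 28 non-hydrogen atoms), around a median of +4.5 kcal/mol, four in five of the corrections lie from +3.4 kcal/mol to +5.6 kcal/mol; where no class is known, add 4.5 kcal/mol to the electronic reaction energy and keep a margin of 1.1 kcal/mol. That margin comes from the classes counted, most of them cycloadditions, and holds less often outside them. +5.1 kcal/mol is the median correction of 4,083 counted steps of this one class; four in five of them lie from +3.6 kcal/mol to +5.6 kcal/mol; this step lies inside that range. With the class known, add 5.1 kcal/mol to a further step's electronic reaction energy to get the one with zero-point energy, with a margin of 1.5 kcal/mol, as far as that range reaches from the median; what the margin covers is the correction's spread, not the error of a reaction energy. Here the rule by the count of molecules yields -43.3 kcal/mol and the calculation -42.5 kcal/mol: a gap of 0.8 kcal/mol, inside that rule's margin of 1.1 kcal/mol. By the class's rule the estimate is -47.8 kcal/mol plus 5.1 kcal/mol, or -42.7 kcal/mol: a gap of 0.2 kcal/mol to the computed -42.5 kcal/mol, inside that rule's margin of 1.5 kcal/mol; of the two the class's rule lands nearer.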